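`Clc1cc[n:5]cc1.C[CH2:8][Cl:9]`

The ring nitrogen N5 of `Clc1ccncc1` bears no substituent: its two neighbours are ring carbons, and a chlorine sits on the ring carbon across from it. In `C[CH2:8][Cl:9]` the carbon C8 carries a methyl group, two hydrogens and the chlorine Cl9. The step as drawn is `Clc1cc[n:5]cc1.C[CH2:8][Cl:9]>>C[CH2:8][n+:5]1ccc(Cl)cc1.[Cl-:9]`. N5-C8 forms and C8-Cl9 breaks. The product side holds a ring cation, charged at N5, and the chloride anion Cl9. The step drawn here, read from left to right, is a Menshutkin-type alkylation of an azine at nitrogen by an alkyl halide.

The forecaster judged that the methyl group on C8 would leave room for an approach from the side opposite Cl9. The forecaster reasoned that the ring chlorine would draw electron density away from N5 and make its lone pair less available. The attack should then be somewhat slower than with a pyridine lacking that chlorine. Chloride was thought to be a middling leaving group. Both points should push the barrier up. For the overall change, the forecaster argued that the move from neutral molecules to two ions would depend strongly on the description of the medium. The forecaster expected the continuum to stabilise the cation and above all the small chloride anion. The weakened nitrogen should also form a somewhat less stabilising bond to C8. The separated products would then lie slightly below the separated reactants.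

Putting a height on the saddle point calls for a stated convention. Energies are given in electronic energy at ωB97M-V/def2-TZVP//B3LYP-D3(BJ)/ma-def2-SVP (with p functions on hydrogen) in a conductor-like polarizable continuum model of acetonitrile, unless something else is named, and a barrier is counted from the separated molecules; the geometries were optimised in that medium too. For the saddle point of this step, the calculation gives a 21.2 kcal/mol barrier in electronic energy above the separated molecules at ωB97M-V/def2-TZVP//B3LYP-D3(BJ)/ma-def2-SVP (with p functions on hydrogen) in a conductor-like polarizable continuum model of acetonitrile. The blind forecast of 27.0 kcal/mol for the barrier in electronic energy above the separated molecules at ωB97M-V/def2-TZVP//B3LYP-D3(BJ)/ma-def2-SVP (with p functions on hydrogen) in a conductor-like polarizable continuum model of acetonitrile lies 5.8 kcal/mol over the calculated value.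

The height of a barrier depends on where the count begins. The two partners can also rest in a complex, the minimum at the reactant end of the path, and that minimum is a starting point of its own. The same saddle point, seen from that complex, presents a 23.7 kcal/mol barrier in electronic energy above the complex of the two partners at ωB97M-V/def2-TZVP//B3LYP-D3(BJ)/ma-def2-SVP (with p functions on hydrogen) in a conductor-like polarizable continuum model of acetonitrile. The method used for the geometries has its own gap between the two starting points. Counted from the complex of the two partners the barrier in electronic energy at B3LYP-D3(BJ)/ma-def2-SVP (with p functions on hydrogen) in a conductor-like polarizable continuum model of acetonitrile is 3.6 kcal/mol higher than counted from the separated molecules. Keep basis-set superposition in mind: with a double-zeta basis, partners that sit close use each other's basis functions, so the complex and the saddle point both come out a few kcal/mol too low relative to the separated molecules.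

The method itself is the next thing to vary, with every structure left in place. Keeping the structures of the saddle point and of the minima on both sides as B3LYP-D3(BJ)/ma-def2-SVP (with p functions on hydrogen) gave them, the barrier in electronic energy above the separated molecules in a conductor-like polarizable continuum model of acetonitrile is 13.7 kcal/mol at B3LYP-D3(BJ)/ma-def2-SVP (with p functions on hydrogen), 19.9 kcal/mol at PBE0-D3(BJ)/def2-TZVP, 21.5 kcal/mol at ωB97X-D/def2-TZVP and 21.2 kcal/mol at ωB97M-V/def2-TZVP.

What remains is where the step leads. The step has a reaction energy in electronic energy between the minima at the two ends of the path at ωB97M-V/def2-TZVP//B3LYP-D3(BJ)/ma-def2-SVP (with p functions on hydrogen) in a conductor-like polarizable continuum model of acetonitrile that comes to -14.1 kcal/mol. The same minima give a reaction energy in electronic energy between the minima at the two ends of the path at B3LYP-D3(BJ)/ma-def2-SVP (with p functions on hydrogen) in a conductor-like polarizable continuum model of acetonitrile that comes to -21.1 kcal/mol. The two sides give a reaction energy in electronic energy between the separate, relaxed molecules of the two sides at ωB97M-V/def2-TZVP//B3LYP-D3(BJ)/ma-def2-SVP (with p functions on hydrogen) in a conductor-like polarizable continuum model of acetonitrile that comes to -9.8 kcal/mol. As for the overall change, the blind forecast of -4.0 kcal/mol for the reaction energy in electronic energy between the separate, relaxed molecules of the two sides at ωB97M-V/def2-TZVP//B3LYP-D3(BJ)/ma-def2-SVP (with p functions on hydrogen) in a conductor-like polarizable continuum model of acetonitrile lies 5.8 kcal/mol over the calculated value.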